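Which change leads in `C1CCC([C:2]2([C:4](=[O:5])[N-:7][Br:3])CC2)C1>>C1CCC([C:2]2([N:7]=[C:4]=[O:5])CC2)C1.[Br-:3]`: the loss of bromide from nitrogen, or the shift of the ring carbon onto that nitrogen?

The reactant holds a three-membered ring and a five-membered ring, joined by a single bond. C2 is the ring atom that carries the cyclopentyl group and the carbonyl carbon C4. N7, the formally negative atom, stands between C4 and Br3. Two bonds break, C2-C4 and N7-Br3, and one forms, C2-N7. In the drawn product, C4-N7 rises to a double bond.

The step drawn here, read from left to right, is a Hofmann rearrangement of an N-haloamide anion to an isocyanate and a halide ion.

Do these changes share one saddle point, or does an intermediate separate them? The path runs in one stage.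

What do the reacting bonds look like at the top of the path? The optimised saddle point shows 2.02 Å for C2-N7 and 1.66 Å for C2-C4 and 2.58 Å for N7-Br3 at the transition state. The two breaking bonds start from C2-C4 measuring 1.54 Å at the reactant end of the path and N7-Br3 measuring 1.97 Å. The new bond ends as C2-N7 measuring 1.42 Å at the product end of the path.

How far has each bond come at that point? Charges are IAO charges and bond orders are Wiberg bond orders in the IAO basis, at B3LYP-D3(BJ)/ma-def2-SVP (with p functions on hydrogen). C2-N7 has made 28% of its change in bond order at the transition state, while C2-C4 has made 32% of its change in bond order, and N7-Br3 has made 66% of its change in bond order. That settles the opening question: along the path N7-Br3 changes before C2-N7, and along the path C2-C4 lags behind N7-Br3.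

Where between reactant and product does this structure lie? On average the three forming and breaking bonds stand at 42% of their change in bond order at the transition state, and the saddle point is central.

Where has the negative charge gone by then? The reactant has a charge of -0.56 e on N7 at the reactant end of the path and a charge of -0.12 e on Br3. The saddle point has a charge of -0.34 e on N7 at the transition state and a charge of -0.73 e on Br3.

How high is the climb to this structure, and where does the step end? The level is B3LYP-D3(BJ)/def2-TZVP//B3LYP-D3(BJ)/ma-def2-SVP (with p functions on hydrogen) in a conductor-like polarizable continuum model of water, the energies are given in electronic energy and a barrier is counted from the minimum at the reactant end of the path, unless something else is named; the geometries were optimised in that medium too. The calculation gives a barrier of 12.9 kcal/mol at B3LYP-D3(BJ)/def2-TZVP//B3LYP-D3(BJ)/ma-def2-SVP (with p functions on hydrogen) in a conductor-like polarizable continuum model of water, in electronic energy, above the minimum at the reactant end of the path. The step closes with a -45.3 kcal/mol reaction energy at B3LYP-D3(BJ)/def2-TZVP//B3LYP-D3(BJ)/ma-def2-SVP (with p functions on hydrogen) in a conductor-like polarizable continuum model of water, in electronic energy, between the minima at the two ends of the path.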